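What barrier and what reaction energy does the ring closure of `[CH2:2]=[CH:5]/[CH:7]=[CH:1]/COC[C:9](=[CH2:8])COC` to `COC[C@@]12CCC=C[C@@H]1COC2` have at each of four levels, on one set of geometries?

In the reactant, C1 and C2 are the two ends of a chain of four carbons, C1, C7, C5 and C2, with a double bond C7-C1 at one end and a double bond C2-C5 at the other; C2 is a methylene end. C9 carries a methoxymethyl group and a double bond to the methylene carbon C8. A linker of methylene, oxygen and methylene joins C9 to C1, so both reacting parts belong to one molecule. The new bonds are C2-C8 and C1-C9. C5-C7 rises to a double bond. C2-C5 drops to a single bond, and so do C7-C1 and C8-C9. The drawn product holds a six-membered carbocycle that shares a bond with a five-membered ring containing the oxygen.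

The saddle point and the minima on both sides were optimised at B3LYP-D3(BJ)/def2-SVP in gas phase; each other level here is a single point on those geometries. How high is the barrier on its home level, and what reaction energy stands beside it? What does each single-point level give, and what shift does it bring?

Barriers are counted from the reactant at its lowest located minimum; unless something else is named they are given in electronic energy, in the gas phase, at B3LYP-D3(BJ)/def2-SVP. For this closure the calculation gives a barrier of 19.7 kcal/mol in electronic energy above the reactant at its lowest located minimum at B3LYP-D3(BJ)/def2-SVP in the gas phase. Beside it stands a reaction energy of -36.8 kcal/mol in electronic energy between the separate, relaxed molecules of the two sides at B3LYP-D3(BJ)/def2-SVP in the gas phase.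

The single points start with the level that keeps the functional of the optimisation and changes the basis set. This closure then has a barrier of 20.4 kcal/mol in electronic energy above the reactant at its lowest located minimum at B3LYP-D3(BJ)/6-31G(d)//B3LYP-D3(BJ)/def2-SVP in the gas phase. The two sides are then separated by a reaction energy of -36.0 kcal/mol in electronic energy between the separate, relaxed molecules of the two sides at B3LYP-D3(BJ)/6-31G(d)//B3LYP-D3(BJ)/def2-SVP in the gas phase. Going from B3LYP-D3(BJ)/def2-SVP to B3LYP-D3(BJ)/6-31G(d)//B3LYP-D3(BJ)/def2-SVP, in electronic energy in the gas phase, moves the barrier, counted from the reactant at its lowest located minimum, by 0.7 kcal/mol, which counts as about the same.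

Two levels with a second functional remain. The first of them shares its basis set with the level just taken. There the computed closure has a barrier of 21.8 kcal/mol in electronic energy above the reactant at its lowest located minimum at M06-2X/6-31G(d)//B3LYP-D3(BJ)/def2-SVP in the gas phase. It comes with a reaction energy of -42.3 kcal/mol in electronic energy between the separate, relaxed molecules of the two sides at M06-2X/6-31G(d)//B3LYP-D3(BJ)/def2-SVP in the gas phase. Going from B3LYP-D3(BJ)/def2-SVP to M06-2X/6-31G(d)//B3LYP-D3(BJ)/def2-SVP, in electronic energy in the gas phase, raises the barrier, counted from the reactant at its lowest located minimum, by 2.1 kcal/mol.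

The last single point keeps that second functional and takes the remaining basis set. The closure now shows a barrier of 23.4 kcal/mol in electronic energy above the reactant at its lowest located minimum at M06-2X/6-311+G(d,p)//B3LYP-D3(BJ)/def2-SVP in the gas phase. Its companion is a reaction energy of -38.7 kcal/mol in electronic energy between the separate, relaxed molecules of the two sides at M06-2X/6-311+G(d,p)//B3LYP-D3(BJ)/def2-SVP in the gas phase. Going from B3LYP-D3(BJ)/def2-SVP to M06-2X/6-311+G(d,p)//B3LYP-D3(BJ)/def2-SVP, in electronic energy in the gas phase, raises the barrier, counted from the reactant at its lowest located minimum, by 3.7 kcal/mol.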